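`C[C:7]1=[C:1](Br)[CH2:3][S:2](=O)(=O)[CH2:9]1>>C[C:7]([C:1](Br)=[CH2:3])=[CH2:9].O=[S:2]=O`

`C[C:7]1=[C:1](F)[CH2:3][S:2](=O)(=O)[CH2:9]1>>C[C:7]([C:1](F)=[CH2:3])=[CH2:9].O=[S:2]=O`

The two reactions shown share their class: either one, taken from left to right as drawn, is a cheletropic loss of sulfur dioxide from a 3-sulfolene to a diene.

Both the bromo member and the fluoro member have one molecule on the left-hand side and two on the right-hand side. On the left stands a five-membered ring of four carbons and one sulfur: S2 carries two oxygens and is bonded to the methylene carbons C3 and C9, C1 and C7 share the ring's double bond, and C7 carries a methyl group. On the right stand an open-chain diene and sulfur dioxide. Gone are the bonds C3-S2 and C9-S2, and the ring with them. C3-C1 rises to a double bond, C7-C9 rises to a double bond, and C1-C7 drops to a single bond. The one group changed is the halogen: bromine in the bromo member, fluorine in the fluoro member. On each side it sits on C1, itself an atom whose bonds change, and C1 lies between C3 and C7.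

The reaction energies compared are electronic ones, for the gas phase; one definition serves both members: right-hand side less left-hand side, taken between the separate, relaxed molecules of the two sides; lower means more negative or less positive, and a lower member is named only where the two differ by more than 1.0 kcal/mol; the same structures, those optimised at B3LYP-D3(BJ)/def2-SVP, are used at both levels. The bromo member has a reaction energy of 4.0 kcal/mol at B3LYP/def2-SVP, the fluoro member one of -1.2 kcal/mol: the fluoro member is lower in reaction energy by 5.2 kcal/mol. At B3LYP-D3(BJ)/def2-SVP the bromo member shows a reaction energy of 10.6 kcal/mol, the fluoro member one of 5.1 kcal/mol: a difference of 5.5 kcal/mol, and the fluoro member lies lower. The fluoro member's reaction energy less the bromo member's equals the energy of an exchange on paper, in which the fluoro member's reaction runs forwards and the bromo member's backwards. As the level changes, the bromo member's reaction energy shifts by +6.6 kcal/mol, the fluoro member's by +6.3 kcal/mol; the difference between the two changes by 0.3 kcal/mol, from -5.2 kcal/mol to -5.5 kcal/mol. For this class the count runs over 397 pairs, which draw on 293 reactions: the median shift of a reaction energy is 7.8 kcal/mol in size, the median change of a difference 0.3 kcal/mol; eight in ten differences change by 0.9 kcal/mol or less; a lower member can be named at B3LYP/def2-SVP in 300 pairs: at B3LYP-D3(BJ)/def2-SVP the same member is lower in 284, the other in none, and the call is too close in 16; this pair is part of that count. If the pair is a new one of this class, the difference at B3LYP-D3(BJ)/def2-SVP can be put equal to the one at B3LYP/def2-SVP, a rule that is off by 0.9 kcal/mol or less eight times out of ten; the ranking is kept in 284 of 300 ranked pairs; for a single reaction energy the median shift is 7.8 kcal/mol, two times the difference's 0.3 kcal/mol or more; whether either level is right in itself, these counts do not say. In this pair the difference changes by 0.3 kcal/mol, within the rule's 0.9 kcal/mol; and the fluoro member keeps the lower reaction energy from B3LYP/def2-SVP to B3LYP-D3(BJ)/def2-SVP.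

How often such an estimate holds was counted on some computed cases of the class; for further cases it may hold less often.

B3LYP-D3(BJ)/def2-SVP puts the reaction energies too low: on the same geometries ωB97M-V/def2-TZVP gives +19.5 kcal/mol for the bromo member and +15.1 kcal/mol for the fluoro member.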